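I start with what is drawn. The reactant is `C=C[N:2](N)[O:7][CH2:1]C`. N2 carries three things: a vinyl group, an amino group and O7. O7 in turn carries C1, the methylene carbon of an ethyl group. The product is `C=C[N+:2](N)([O-:7])[CH2:1]C`. There N2 has four substituents and a formal positive charge. O7 is bonded to N2 alone and has a formal negative charge. So I write down two changes. C1-N2 forms. C1-O7 breaks. The nitrogen-oxygen bond is drawn single on both sides. The vinyl and amino groups are drawn the same on both sides. C1 moves from one atom to its direct neighbour.

What would someone say from the drawings alone? A forecaster reasoned that C1 would pass over the nitrogen-oxygen bond while partly bonded to both heteroatoms. It expected a single passage with no intermediate, since a free cation or radical pair should cost more than the bridged arrangement. The forecaster judged the product to be the less stable end, because it would carry separated charges with no solvent to help. From that it expected a transition state lying toward the product side. The forecaster argued that the old bond should stretch a good deal before the new one counts, and that O7 would let go of C1 before N2 takes it. For the barrier it expected the cost of the bridged geometry and the cost of the charge separation to add to each other.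

Now I walk the path. I fix my conventions before any number: the level is B3LYP-D3(BJ)/def2-SVP in the gas phase and the energies are given in electronic energy, unless something else is named; a barrier is counted from the minimum at the reactant end of the path. I also fix my terms: by bond order is meant the Wiberg bond order in the IAO basis, by charge the IAO charge.

I pick a point on the reactant side of the climb and look at how C1 stands between O7 and N2. 27% into the stretch of the path in which the bonds change, the electronic energy at B3LYP-D3(BJ)/def2-SVP in the gas phase stands at 57.1 kcal/mol above the minimum at the reactant end of the path; C1-N2 is 2.01 Å long (bond order 0.07), C1-O7 is 1.76 Å long (0.79).

I commit to that and move on. Next I want the top of the profile. The same two distances and the same two bond orders are what I look at there. 68% into that stretch the energy stands at 75.9 kcal/mol; C1-N2 is 1.86 Å long (bond order 0.44), C1-O7 is 1.93 Å long (0.37).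

Where is the saddle point on this stretch? The transition state comes at 68% of the stretch of the path in which the bonds change. On its position, the blind forecast that the transition state would be late does not hold: judged by how far the bond changes have come, the transition state is central.

How is the change shared out between the two bonds? For the bond to oxygen, C1-O7 is half changed at 57% of the stretch of the path in which the bonds change. For the bond to nitrogen, C1-N2 is half changed at 68% of that stretch. The sequence: the blind forecast that C1-O7 would change before C1-N2 along the path has the numbers leaning in its favour: they put C1-O7 ahead, though not by enough on every measure for a firm call.

Is there any stop along the way? The forecast that the path would run in one stage holds: the path runs in one stage.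

That leaves the height. The path itself has a barrier in electronic energy above the minimum at the reactant end of the path at B3LYP-D3(BJ)/def2-SVP in the gas phase that comes to 75.9 kcal/mol. A single-point check on the same geometries yields a barrier in electronic energy above the minimum at the reactant end of the path at ωB97M-V/def2-TZVP//B3LYP-D3(BJ)/def2-SVP in the gas phase that comes to 74.6 kcal/mol. As for the height, the blind forecast of 48.0 kcal/mol for the barrier in electronic energy above the minimum at the reactant end of the path at B3LYP-D3(BJ)/def2-SVP in the gas phase was 27.9 kcal/mol too low.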